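Start with what is drawn. The first partner, `C1CC1[N+:2](=[CH2:9])[O-:6]`, carries a cyclopropyl ring on N2, a formal positive charge on that nitrogen and a formal negative charge on O6. C9 is an unsubstituted methylene end, doubly bonded to N2. The second partner, `N#C[C:7]#[C:5]C#N`, is an alkyne whose two carbons, C7 and C5, each bear a cyano group, and the two ends of the molecule are alike.

The product `N#C[C:7]1=[C:5](C#N)[O:6][N:2](C2CC2)[CH2:9]1` tells which bonds are made. C9-C7 forms and O6-C5 forms, so a five-membered ring with one oxygen and one nitrogen closes. In the drawing, C9-N2 drops to a single bond, and the triple bond C7-C5 is left as a double bond that still holds both cyano groups. The cyclopropyl ring stays on N2 untouched. At the saddle point the reacting atoms form a ring of five atoms: C9, N2, O6, C5 and C7.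

For a chemist planning with this step, two things are open. How high is the barrier? And how much does the answer depend on the level that is quoted? The saddle point and the minima on both sides were optimised once, and every other level is an energy evaluation on those structures. As for the conventions, the level is B3LYP-D3(BJ)/def2-SVP in the gas phase and the energies are given in electronic energy, unless something else is named; a barrier is counted from the separated molecules.

At the geometry's own level the calculation finds a 1.7 kcal/mol barrier in electronic energy above the separated molecules at B3LYP-D3(BJ)/def2-SVP in the gas phase. Alongside it stands a reaction energy in electronic energy between the separate, relaxed molecules of the two sides at B3LYP-D3(BJ)/def2-SVP in the gas phase that comes to -48.6 kcal/mol.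

Now the other levels, one by one, beginning with the plain variant that shares part of its name. Here the computed result is a 7.5 kcal/mol barrier in electronic energy above the separated molecules at B3LYP/6-31G(d)//B3LYP-D3(BJ)/def2-SVP in the gas phase. Set against the starting value, going from B3LYP-D3(BJ)/def2-SVP to B3LYP/6-31G(d)//B3LYP-D3(BJ)/def2-SVP, in electronic energy in the gas phase, raises the barrier, counted from the separated molecules, by 5.9 kcal/mol. The same single points yield a reaction energy in electronic energy between the separate, relaxed molecules of the two sides at B3LYP/6-31G(d)//B3LYP-D3(BJ)/def2-SVP in the gas phase that comes to -44.8 kcal/mol.

Next comes the level that keeps the name of the geometry's own but is paired with another basis set. It returns a 4.7 kcal/mol barrier in electronic energy above the separated molecules at B3LYP-D3(BJ)/def2-TZVP//B3LYP-D3(BJ)/def2-SVP in the gas phase. In terms of the shift, going from B3LYP-D3(BJ)/def2-SVP to B3LYP-D3(BJ)/def2-TZVP//B3LYP-D3(BJ)/def2-SVP, in electronic energy in the gas phase, raises the barrier, counted from the separated molecules, by 3.0 kcal/mol. For the two sides of the equation there is a reaction energy in electronic energy between the separate, relaxed molecules of the two sides at B3LYP-D3(BJ)/def2-TZVP//B3LYP-D3(BJ)/def2-SVP in the gas phase that comes to -44.1 kcal/mol.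

What does the remaining level say, with that same basis set? Its single points come to a 5.9 kcal/mol barrier in electronic energy above the separated molecules at M06-2X/def2-TZVP//B3LYP-D3(BJ)/def2-SVP in the gas phase. With them goes a reaction energy in electronic energy between the separate, relaxed molecules of the two sides at M06-2X/def2-TZVP//B3LYP-D3(BJ)/def2-SVP in the gas phase that comes to -50.8 kcal/mol. Against the geometry's own level, going from B3LYP-D3(BJ)/def2-SVP to M06-2X/def2-TZVP//B3LYP-D3(BJ)/def2-SVP, in electronic energy in the gas phase, raises the barrier, counted from the separated molecules, by 4.2 kcal/mol.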